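I start with what is drawn in `COC[c:4]1[cH:11]cc[c:6]([O:1][CH2:7][CH:9]=[CH2:5])[cH:3]1`. A benzene ring carries two groups. On C6 sits an allyloxy chain: O1, then the methylene C7, then C9, then the terminal alkene carbon C5. On C4 sits a methoxymethyl group. C3 lies between C6 and C4 and bears a hydrogen. C11 is the ring neighbour of C4 on the other side.

Now the product, `COC[C:4]1=[CH:11]C=C[C:6](=[O:1])[C@H:3]1[CH2:5][CH:9]=[CH2:7]`. I go through the bonds one at a time. C3-C5 forms. O1-C7 breaks. C6-O1 rises to a double bond, so a ketone appears. C7-C9 rises to a double bond, and C9-C5 drops to a single bond; the allyl group has turned end for end. C3 is now a saturated carbon with four different neighbours. The ring is a cyclohexadienone.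

I count the atoms that hand the bonds around: O1, C7, C9, C5, C3, C6. These six form the ring at the saddle point, and its shape is a boat. C4 and C11 stand outside that ring.

What is open? How high is the climb to this saddle point? And how does the answer depend on the method that evaluates one and the same geometry?

Before any energy I fix the convention: what follows is electronic energy at ωB97M-V/def2-TZVP on geometries from B3LYP-D3(BJ)/def2-SVP in the gas phase wherever nothing else is named, with each barrier counted from the reactant at its lowest located minimum.

For this rearrangement I then have a barrier of 43.9 kcal/mol in electronic energy above the reactant at its lowest located minimum at ωB97M-V/def2-TZVP//B3LYP-D3(BJ)/def2-SVP in the gas phase.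

That is one reading of the saddle point. Next I set the other methods beside it: keeping the structures of the saddle point and of the minima on both sides as B3LYP-D3(BJ)/def2-SVP gave them, the barrier in electronic energy above the reactant at its lowest located minimum in the gas phase is 37.0 kcal/mol at B3LYP-D3(BJ)/def2-SVP, 35.6 kcal/mol at B3LYP-D3(BJ)/6-31G(d), 45.2 kcal/mol at M06-2X/def2-TZVP, 43.5 kcal/mol at ωB97X-D/def2-TZVP and 43.9 kcal/mol at ωB97M-V/def2-TZVP.

Now each one against the method that made the geometries. With the other small basis, in electronic energy in the gas phase, the change from B3LYP-D3(BJ)/def2-SVP to B3LYP-D3(BJ)/6-31G(d)//B3LYP-D3(BJ)/def2-SVP lowers the barrier, counted from the reactant at its lowest located minimum, by 1.4 kcal/mol. Turning to another functional, in electronic energy in the gas phase, the change from B3LYP-D3(BJ)/def2-SVP to M06-2X/def2-TZVP//B3LYP-D3(BJ)/def2-SVP raises the barrier, counted from the reactant at its lowest located minimum, by 8.2 kcal/mol. For the remaining one, in electronic energy in the gas phase, the change from B3LYP-D3(BJ)/def2-SVP to ωB97X-D/def2-TZVP//B3LYP-D3(BJ)/def2-SVP raises the barrier, counted from the reactant at its lowest located minimum, by 6.5 kcal/mol.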